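`C[C:4]1(C)[CH:2]=[CH:8][CH:7]=[C:6](c2ncco2)[S:3]1`

Two methyl groups sit on C4 and an oxazole ring on C6 in the reaction as drawn, `C[C:4]1(C)[CH:2]=[CH:8][CH:7]=[C:6](c2ncco2)[S:3]1>>C[C:4](C)=[CH:2]/[CH:8]=[CH:7]\[C:6](c1ncco1)=[S:3]`. The step drawn here, read from left to right, is a six-electron ring opening of a 2H-thiopyran, in which the bond from sulfur to the saturated ring carbon breaks, to an open-chain thiocarbonyl compound with a cis middle double bond. The reactant is a six-membered ring of one sulfur atom and five carbon atoms. S3 links C4 to C6, and neither of these two carbons bears a hydrogen. The oxazole ring is joined to C6 through the ring carbon that lies between its nitrogen and its oxygen. C2, C8 and C7 each bear one hydrogen; C2-C8 and C7-C6 are drawn as double bonds, and C8-C7 as a single bond. S3-C4 breaks. S3-C6 rises to a double bond, C4-C2 rises to a double bond and C8-C7 rises to a double bond. C2-C8 drops to a single bond, and C7-C6 drops to a single bond. In the open chain, C4 bears two methyl groups at one end, and C6 bears the oxazole ring and the terminal sulfur at the other. Counted from the reactant at its lowest located minimum: electronic energies, gas phase, geometries from B3LYP-D3(BJ)/def2-SVP throughout. From B3LYP/def2-SVP to B3LYP-D3(BJ)/def2-SVP this step's barrier goes from 23.5 kcal/mol to 23.9 kcal/mol: by +0.4 kcal/mol. Computed alike, 290 steps of its class show a median move of +0.1 kcal/mol; eight of ten of those steps lie between -0.1 kcal/mol and +0.5 kcal/mol: this step lies inside that span. The class's median move is small, +0.1 kcal/mol, so it is the allowance that counts; take the barrier at B3LYP/def2-SVP of a next step computed alike and add the median of its class; the barrier at B3LYP-D3(BJ)/def2-SVP should lie within 0.4 kcal/mol of that: of the steps counted, eight of ten or more bear that out. By themselves this step's two barriers differ by 0.4 kcal/mol; adding the median gives 23.6 kcal/mol and leaves 0.3 kcal/mol: within the allowance. The 290 steps counted include this step. This step's barrier is better taken from ωB97M-V/def2-TZVP, which on the same geometries gives 32.1 kcal/mol.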